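`CC(C)/[CH:3]=[S+:5]/[O-:9].C[C:6](C(F)F)=[CH2:7]`

The ring of five atoms in which the bonds change runs from C3 through S5, O9 and C6 to C7 and back to C3, in the reaction `CC(C)/[CH:3]=[S+:5]/[O-:9].C[C:6](C(F)F)=[CH2:7]>>CC(C)[C@@H:3]1[S:5][O:9][C@@:6](C)(C(F)F)[CH2:7]1`.

As drawn, from left to right, this step is a 1,3-dipolar cycloaddition of a sulfine (a thiocarbonyl oxide) to an alkene.

C3 carries the isopropyl group, C6 carries the methyl and difluoromethyl groups, and C7 is the methylene end. Two bonds form, C3-C7 and O9-C6. C3-S5 drops to a single bond. C7-C6 drops to a single bond. The transition state is endo. Endo and exo go by the alkene's methyl group here, and not by its difluoromethyl group.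

How high is the barrier of this step? Is that one number, or does it move with the kind of energy, the level of theory and the medium?

Barriers are counted from the separated molecules; unless something else is named they are given in electronic energy, in the gas phase, at ωB97M-V/def2-TZVP//B3LYP-D3(BJ)/def2-SVP. On that footing the calculation finds a 16.3 kcal/mol barrier in electronic energy above the separated molecules at ωB97M-V/def2-TZVP//B3LYP-D3(BJ)/def2-SVP in the gas phase.

What happens to this number when the bare electronic energy gives way to other kinds of energy? Zero-point energy comes next, and the saddle point carries a 17.7 kcal/mol barrier in electronic energy with zero-point energy above the separated molecules at ωB97M-V/def2-TZVP//B3LYP-D3(BJ)/def2-SVP in the gas phase. Enthalpy gives a 17.2 kcal/mol barrier in enthalpy above the separated molecules at ωB97M-V/def2-TZVP//B3LYP-D3(BJ)/def2-SVP in the gas phase.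

Free energy is the next kind. The free energy of activation is the difference in Gibbs free energy between the saddle point and the separated molecules, at a chosen temperature and standard state. In the harmonic treatment, the calculation arrives at a 31.0 kcal/mol barrier in free energy (harmonic, 1 atm) above the separated molecules at ωB97M-V/def2-TZVP//B3LYP-D3(BJ)/def2-SVP in the gas phase. Treating the low modes after Grimme gives a 31.7 kcal/mol barrier in free energy (low modes after Grimme, 1 atm) above the separated molecules at ωB97M-V/def2-TZVP//B3LYP-D3(BJ)/def2-SVP in the gas phase. The standard state is the remaining choice, and it brings a 29.1 kcal/mol barrier in free energy (harmonic, 1 M) above the separated molecules at ωB97M-V/def2-TZVP//B3LYP-D3(BJ)/def2-SVP in the gas phase and a 29.8 kcal/mol barrier in free energy (low modes after Grimme, 1 M) above the separated molecules at ωB97M-V/def2-TZVP//B3LYP-D3(BJ)/def2-SVP in the gas phase.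

That settles the kind of energy. What do other levels of theory make of the same geometries? Side by side, the barrier in electronic energy above the separated molecules in the gas phase, always with the saddle point and the minima on both sides as optimised at B3LYP-D3(BJ)/def2-SVP, comes to 4.8 kcal/mol at B3LYP-D3(BJ)/def2-SVP, 5.7 kcal/mol at B3LYP-D3(BJ)/6-31G(d), 14.5 kcal/mol at B3LYP-D3(BJ)/def2-TZVP and 16.3 kcal/mol at ωB97M-V/def2-TZVP.

How far does each stand from the level of the geometry itself? Going from B3LYP-D3(BJ)/def2-SVP to B3LYP-D3(BJ)/6-31G(d)//B3LYP-D3(BJ)/def2-SVP, in electronic energy in the gas phase, moves the barrier, counted from the separated molecules, by 0.9 kcal/mol, which counts as about the same. For the other basis set, going from B3LYP-D3(BJ)/def2-SVP to B3LYP-D3(BJ)/def2-TZVP//B3LYP-D3(BJ)/def2-SVP, in electronic energy in the gas phase, raises the barrier, counted from the separated molecules, by 9.7 kcal/mol.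

What remains is the medium around the molecules, with two solvents in two continuum models each. Going from the gas phase to a conductor-like polarizable continuum model of acetonitrile at B3LYP-D3(BJ)/def2-SVP, in electronic energy, raises the barrier, counted from the separated molecules, by 2.9 kcal/mol, and going from the gas phase to the SMD (solvation model based on density) continuum model of acetonitrile at B3LYP-D3(BJ)/def2-SVP, in electronic energy, raises the barrier, counted from the separated molecules, by 2.4 kcal/mol. For the second solvent, going from the gas phase to a conductor-like polarizable continuum model of toluene at B3LYP-D3(BJ)/def2-SVP, in electronic energy, raises the barrier, counted from the separated molecules, by 1.5 kcal/mol, and going from the gas phase to the SMD (solvation model based on density) continuum model of toluene at B3LYP-D3(BJ)/def2-SVP, in electronic energy, raises the barrier, counted from the separated molecules, by 1.6 kcal/mol.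

Where does the step lead? It leads to the five-membered ring `CC(C)[C@H]1C[C@](C)(C(F)F)OS1`. The step has a reaction energy of -37.0 kcal/mol in electronic energy between the minima at the two ends of the path at B3LYP-D3(BJ)/def2-SVP in the gas phase. The path has a reaction energy of -32.0 kcal/mol in electronic energy between the minima at the two ends of the path at ωB97M-V/def2-TZVP//B3LYP-D3(BJ)/def2-SVP in the gas phase.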